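`C/[N:3]=[CH:8]/[C:6](C(F)F)=[CH:4]\[O:1][C:9](C)=O>>C[N:3](/[CH:8]=[C:6](/C(F)F)[CH:4]=[O:1])[C:9](C)=O`

`C/[N:3]=[CH:8]/[C:6]([N+](=O)[O-])=[CH:4]\[O:1][C:9](C)=O>>C[N:3](/[CH:8]=[C:6](/[N+](=O)[O-])[CH:4]=[O:1])[C:9](C)=O`

Taken from left to right as drawn, the one reaction is a 1,5-shift of an acyl group from oxygen to nitrogen and so is the other.

Common to the difluoromethyl member and the nitro member: one open-chain molecule stands on the left-hand side and one on the right-hand side, and on both sides the atoms N3, C8, C6, C4 and O1 are linked in that order, with a methyl group on N3. The left-hand side of each reaction has an imine at the N3 end of the chain and an enol acetate at the O1 end, with C9, the carbonyl carbon of the acetyl group, on O1. The right-hand side has an amide at the N3 end and an aldehyde at the other end, with C4 as the aldehyde carbon. N3-C9 forms, so the right-hand side has a bond that the left-hand side lacks. O1-C9 breaks. C8-C6 rises to a double bond, and so does C4-O1. N3-C8 drops to a single bond, and so does C6-C4. The one group changed is the group on C6: difluoromethyl, joined through its carbon, in the difluoromethyl member, and nitro, joined through its nitrogen, in the nitro member. On each side it sits directly on C6, an atom of C8-C6 and C6-C4, and two bonds from N3 and from O1.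

The structures of reactants and products were optimised once, at B3LYP-D3(BJ)/def2-SVP, and their harmonic frequencies come from that level too; a difference of 1.0 kcal/mol or less is too close to call; above that, the lower reaction energy is the more negative or less positive one; neither the level nor the medium changes: each number is a reaction energy at B3LYP-D3(BJ)/def2-SVP in the gas phase; a reaction energy is, for both members, the difference between the reactant and the product, each at its lowest located minimum, left-hand side subtracted from right-hand side; free energy is meant at 298.15 K, with each molecule as an ideal gas at 1 atm.

In electronic energy, -8.7 kcal/mol is computed as the reaction energy of the difluoromethyl member, -14.1 kcal/mol as that of the nitro member; the two differ by 5.4 kcal/mol, with the nitro member the lower.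

The difluoromethyl member has a reaction energy of -6.7 kcal/mol in free energy, the nitro member one of -13.1 kcal/mol; the two differ by 6.4 kcal/mol, with the nitro member the lower.

On paper, the nitro member's reaction forwards and the difluoromethyl member's backwards add up to an exchange, whose energy is the nitro member's reaction energy less the difluoromethyl member's.

The difluoromethyl member's reaction energy shifts by +2.0 kcal/mol between electronic energy and free energy; the nitro member's shifts by +1.0 kcal/mol; the difference between the two changes by 1.0 kcal/mol, from -5.4 kcal/mol to -6.4 kcal/mol.

From 147 reactions of this class 168 pairs were formed and counted: by size, reaction energies shift by 1.5 kcal/mol in the median and differences change by 0.6 kcal/mol; eight in ten differences change by no more than 1.1 kcal/mol; ranking is possible in electronic energy for 107 pairs: in free energy the ranking comes out the same in 98, opposite in none, too close to call in 9; this pair was itself counted.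

Given a further pair from this class, estimate the difference in free energy by the one in electronic energy; eight times out of ten the two lie within 1.1 kcal/mol; in 98 of the 107 ranked pairs the lower member stays the same; one reaction energy alone shifts by 1.5 kcal/mol in the median, at least double the 0.6 kcal/mol of a difference; the accuracy of the harmonic treatment is not what these counts test.

This pair's own difference changes by 1.0 kcal/mol between the two settings, within the rule's 1.1 kcal/mol; the nitro member stays the lower member, in electronic energy and in free energy.

How often such an estimate holds was counted on some computed cases of the class; for further cases it may hold less often.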